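`COC[S@:1](=O)[O:2][CH2:5][CH:9]=[CH2:6]>>COC[S@@:1](=O)([CH2:6][CH:9]=[CH2:5])=[O:2]`

`COc1cccc([S@@:1](=O)[O:2][CH2:5][CH:9]=[CH2:6])c1>>COc1cccc([S@:1](=O)([CH2:6][CH:9]=[CH2:5])=[O:2])c1`

The two reactions drawn here belong to one class: read from left to right, each is a [2,3] rearrangement of an allyl sulfinate to an allyl sulfone.

The methoxymethyl member and the 3-methoxyphenyl member share the same working part. An allyl chain runs from the methylene carbon C5 through C9 to the terminal alkene carbon C6. C5 is tied through O2 to the sulfur S1, and S1 also carries a second oxygen, drawn with a double bond, which takes no part in the bond changes as drawn. Each reactant is therefore an allyl ester of a sulfinic acid. Both reactions make and break the same bonds: the new bond C6-S1 forms and C5-O2 breaks. C6-C9 drops to a single bond, C9-C5 rises to a double bond, and O2-S1 rises to a double bond. The one group that is changed stands on S1. In the methoxymethyl member it is a methylene carbon bearing a methoxy group. In the 3-methoxyphenyl member it is a benzene ring with a methoxy group meta to the sulfur. Either way, the group sits directly on an atom that gains a bond, and its own bonds stay as drawn. In each product, S1 holds two oxygens drawn double, the unchanged group and the allyl chain, now attached through C6.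

Both kinds of energy are asked on one set of geometries, optimised at B3LYP-D3(BJ)/def2-SVP, with the harmonic frequencies from there; for either member a barrier is the height above the reactant at its lowest located minimum; the barriers are told at B3LYP-D3(BJ)/def2-SVP, in the gas phase, all of them; two barriers that lie 1.0 kcal/mol or less apart count as too close to call; 298.15 K and 1 atm, ideal gas, are the conditions of the free energies.

The barriers in electronic energy are 33.7 kcal/mol for the methoxymethyl member and 33.6 kcal/mol for the 3-methoxyphenyl member: the two lie 0.1 kcal/mol apart, too close to call.

The methoxymethyl member's barrier stands at 33.1 kcal/mol and the 3-methoxyphenyl member's at 34.4 kcal/mol in free energy; between the two lies a gap of 1.3 kcal/mol, the methoxymethyl member being the lower.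

With the change of the kind of energy the methoxymethyl member's barrier moves by -0.6 kcal/mol and the 3-methoxyphenyl member's by +0.8 kcal/mol; the gap, the 3-methoxyphenyl member's barrier less the methoxymethyl member's, goes from -0.1 kcal/mol to +1.3 kcal/mol: a move of 1.4 kcal/mol.

Among 97 counted pairs that 65 reactions of the class form, a gap moves by 0.7 kcal/mol in the median where a barrier moves by 0.5 kcal/mol (sizes alone), and by 1.4 kcal/mol or less in eight pairs of ten; among the 66 pairs with a called gap in electronic energy the order is the same in free energy for 44, the other way round for none and too close to call for 22; this pair is one of those counted.

For a further pair of this class, the gap in free energy is estimated as the gap in electronic energy, plus or minus 1.4 kcal/mol in eight cases of ten; a single barrier moves no further here than a gap: 0.5 kcal/mol in the median against 0.7 kcal/mol; what is counted is how the change of the kind of energy carries through a pair, not the error of the harmonic treatment.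

Here the gap moves by 1.4 kcal/mol and so lies within the 1.4 kcal/mol that eight of ten keep; too close to call in electronic energy, the pair's order is called in free energy: the methoxymethyl member has the lower barrier.

How often such an estimate holds was counted on some computed cases of the class; for further cases it may hold less often.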